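The question is what barrier the step `c1ccc(C[C:3](Cc2ccccn2)=[O+:2][O-:1])nc1>>c1ccc(C[C:3]2(Cc3ccccn3)[O:1][O:2]2)nc1` faces and what its transition state looks like.

At first sight the forecaster pictured the negatively charged terminal oxygen O1 swinging in toward C3. The drawn structures show what that motion must do. O1 is bonded to O2, O2 is double-bonded to C3, and C3 carries two identical groups, each a methylene link to a pyridine ring. C3-O1 forms, the oxygen-oxygen bond stays, C3-O2 drops to a single bond, and a three-membered ring of C3, O1 and O2 closes.

The forecaster reasoned that the two side groups would behave as ordinary alkyl groups. It thought they would donate a little electron density to C3 and so stabilize the reactant somewhat. It also expected them to help the ring by pushing the two oxygens together. The pyridine nitrogens were thought to be too remote to bond to any reacting atom. In the forecaster's view one pyridine might weakly interact with O1 in the reactant, and that contact could raise the barrier slightly. From this balance the forecaster inferred a figure for the barrier.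

The forecaster pictured the bent framework of the reactant holding O1 already close to C3. It expected the carbon-oxygen-oxygen angle to pinch inward on the way to the transition state, and it expected the double bond to lengthen. From that it guessed a figure for C3-O1 at the transition state. The forecaster reasoned that the distance alone would lie nearer the reactant, while the angular and electronic reorganization would have gone substantially further. The forecaster concluded that the transition state would be central.

Now the calculation. As drawn, from left to right, this step is a closure of a carbonyl oxide to a dioxirane. A word on the energies comes first: barriers are counted from the reactant at its lowest located minimum; unless something else is named they are given in electronic energy, in the gas phase, at ωB97M-V/def2-TZVP//B3LYP-D3(BJ)/def2-SVP. For this step the calculation gives a barrier in electronic energy above the reactant at its lowest located minimum at ωB97M-V/def2-TZVP//B3LYP-D3(BJ)/def2-SVP in the gas phase that comes to 22.8 kcal/mol. The blind forecast of 18.0 kcal/mol for the barrier in electronic energy above the reactant at its lowest located minimum at ωB97M-V/def2-TZVP//B3LYP-D3(BJ)/def2-SVP in the gas phase came out 4.8 kcal/mol too low. Across the whole step the energy change is a reaction energy of -22.0 kcal/mol in electronic energy between the separate, relaxed molecules of the two sides at ωB97M-V/def2-TZVP//B3LYP-D3(BJ)/def2-SVP in the gas phase.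

On the geometry, the optimised structure of the saddle point has a single imaginary frequency of 436i cm-1. Along the path the bonds change in one stage. The new bond ends with C3-O1 at 1.39 Å at the product end of the path. The forming bond stands with C3-O1 at 2.02 Å at the transition state. The forecast of 1.95 Å for C3-O1 came out 0.07 Å too short, which counts as a hit.

Next come the electrons, and bond orders are Wiberg bond orders in the IAO basis and charges are IAO charges, at B3LYP-D3(BJ)/def2-SVP. The carbon of the forming ring carries a charge of 0.31 e on C3 at the reactant end of the path and a charge of 0.43 e on C3 at the transition state. The terminal oxygen carries a charge of -0.47 e on O1 at the reactant end of the path and a charge of -0.44 e on O1 at the transition state. The two bonds at the carbon show a bond order of 0.36 for C3-O1 and a bond order of 1.34 for C3-O2. C3-O1 has covered 10% of the way to its product bond order. As for the position of the saddle point on the path, the blind forecast that the transition state would be central does not hold: the saddle point is early.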